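`Cl[c:5]1c[c:9]([O:8][CH2:10][CH:4]=[CH2:1])[cH:12][cH:11][cH:3]1>>Cl[C:5]1=C[C:9](=[O:8])[C@H:12]([CH2:1][CH:4]=[CH2:10])[CH:11]=[CH:3]1`

As drawn, the starting material is an allyl aryl ether with chlorine on the benzene ring, and the product is a ring ketone that carries the allyl group on the carbon next to the carbonyl group. One bond forms, C12-C1, and one bond breaks, O8-C10.

Atom by atom, the IAO charge, at B3LYP-D3(BJ)/def2-SVP, in e at the reactant end of the path, then at the transition state, then at the product end: C12 -0.18, -0.16, -0.16; C9 0.21, 0.27, 0.35; O8 -0.33, -0.45, -0.41; C10 -0.04, -0.14, -0.28; C4 -0.14, -0.16, -0.11; C1 -0.28, -0.20, -0.22; C11 -0.12, -0.13, -0.10; C3 -0.18, -0.17, -0.17; C5 0.01, 0.01, 0.03.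

O8 is the ether oxygen, which ends up as the carbonyl oxygen, and C10 is the methylene carbon attached to it in the starting ether. The computed charges show that among the labelled atoms O8 and C10 have become more negative on the way to the transition state, by 0.12 e and 0.10 e, more than any other.

Of the whole shift in charge on the labelled atoms about half lies before the transition state.

Again reactant end, transition state, product end of the path: the Wiberg orders (IAO basis, at B3LYP-D3(BJ)/def2-SVP) of the bonds that change: C12-C1 0.00, 0.37, 0.94; O8-C10 0.94, 0.29, 0.01; C9-O8 1.07, 1.45, 1.79; C10-C4 1.02, 1.51, 1.96; C12-C9 1.34, 1.17, 0.95; C4-C1 1.97, 1.43, 1.03; C12-C11 1.47, 1.26, 1.03; C11-C3 1.41, 1.58, 1.81; C3-C5 1.42, 1.25, 1.11.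

C12 is the ring carbon next to the oxygen-bearing carbon, and C1 is the terminal carbon of the allyl double bond. For the pair of bonds that make and unmake the skeleton, at the transition state O8-C10, which breaks, has gone through 69% of its change in bond order, the most among the bonds that form or break, and C12-C1, which forms, through 39%, the least.

In the mode that belongs to the single imaginary frequency of 384i cm-1 at the transition state, C12-C1 and O8-C10 share the stretching of the two forming and breaking bonds about evenly: 51% and 49%.

At O8 the bond to the allyl methylene and the bond to the ring carbon C9 both change; at C10 the bond to oxygen and the bond to the middle allyl carbon C4 both change.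

Reactant end of the path, transition state, product end: in that order, the sum of the Wiberg orders of the changing bonds that end at one atom: O8 (O8-C10 and C9-O8): 2.01, 1.74, 1.80, the transition state's neither the lowest nor the highest of the three by as much as 0.10; C10 (O8-C10 and C10-C4): 1.96, 1.80, 1.97, the transition state's the lowest of the three.

The six atoms C12, C9, O8, C10, C4 and C1 make up the ring of the chair transition state. For the passage of the allyl group from oxygen to ring carbon the calculation gives a 40.9 kcal/mol barrier in electronic energy above the reactant at its lowest located minimum at M06-2X/def2-TZVP//B3LYP-D3(BJ)/def2-SVP in the gas phase.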